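We start with the drawing on the board: `Clc1ccccc1[N:9]=[N+:1]=[N-:7].CC(=O)[C:5]#[CH:8]>>CC(=O)[c:5]1[n:9](-c2ccccc2Cl)[n:1][n:7][cH:8]1`. On the left, N9 carries the aryl ring, and that ring has a chlorine on the carbon next to the one bonded to N9. N1, in the middle of the chain, carries the formal positive charge, and N7, at its end, the formal negative one. In the other molecule, C5 bears the acetyl group and C8 bears a hydrogen. Reading across the arrow, we see two new bonds, N9-C5 and N7-C8. The product holds a five-membered ring. In that ring the aryl group on N9 and the acetyl group on C5 are neighbours, and C8 keeps its hydrogen.

The step drawn here, read from left to right, is a 1,3-dipolar cycloaddition of an azide to an alkyne.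

We take the saddle point and the minima on both sides from an optimisation at B3LYP-D3(BJ)/def2-SVP. Every other level we discuss is a single point on those geometries. To begin, the level is B3LYP-D3(BJ)/def2-SVP in the gas phase, the energies are given in electronic energy and a barrier is counted from the separated molecules, unless something else is named.

So we have three questions on the board. How high is the barrier at this saddle point? How far does that number differ from one level to another? And what reaction energy belongs to the two sides of the drawing at each level?

Let us take the basis set first and stay with one functional. Going from B3LYP-D3(BJ)/def2-SVP to B3LYP-D3(BJ)/def2-TZVP//B3LYP-D3(BJ)/def2-SVP, in electronic energy in the gas phase, raises the barrier, counted from the separated molecules, by 3.1 kcal/mol. Now the functional changes as well. Going from B3LYP-D3(BJ)/def2-SVP to PBE0-D3(BJ)/def2-TZVP//B3LYP-D3(BJ)/def2-SVP, in electronic energy in the gas phase, raises the barrier, counted from the separated molecules, by 2.2 kcal/mol.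

Now for the barriers themselves, in the same order of levels, with the geometry's own level at the head. The barrier in electronic energy above the separated molecules in the gas phase, always with the saddle point and the minima on both sides as optimised at B3LYP-D3(BJ)/def2-SVP, comes to 8.8 kcal/mol at B3LYP-D3(BJ)/def2-SVP, 11.9 kcal/mol at B3LYP-D3(BJ)/def2-TZVP and 11.0 kcal/mol at PBE0-D3(BJ)/def2-TZVP.

Our last question concerns the two ends of the arrow, and we write three entries beside the drawing. The first entry is a reaction energy of -75.4 kcal/mol at B3LYP-D3(BJ)/def2-SVP in the gas phase, in electronic energy, between the separate, relaxed molecules of the two sides. The second entry is a reaction energy of -68.2 kcal/mol at B3LYP-D3(BJ)/def2-TZVP//B3LYP-D3(BJ)/def2-SVP in the gas phase, in electronic energy, between the separate, relaxed molecules of the two sides. The third entry is a reaction energy of -78.5 kcal/mol at PBE0-D3(BJ)/def2-TZVP//B3LYP-D3(BJ)/def2-SVP in the gas phase, in electronic energy, between the separate, relaxed molecules of the two sides.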